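`[CH:7]#[N+:2][NH-:6].FC(F)(F)OC[C:1]#[CH:5]`

The job is to make two bonds, C7-C5 and N6-C1, and the reaction as drawn is `[CH:7]#[N+:2][NH-:6].FC(F)(F)OC[C:1]#[CH:5]>>FC(F)(F)OC[c:1]1[nH:6][n:2][cH:7][cH:5]1`. Neither new bond is there at the start: C7 and C5 sit on different molecules, as do N6 and C1. One partner is `[CH:7]#[N+:2][NH-:6]`. Its C7 is a carbon with one hydrogen, tied to N2 by a triple bond; N2 carries the plus charge, and N6, which has a hydrogen and a single bond to N2, carries the minus charge. The other partner is `FC(F)(F)OC[C:1]#[CH:5]`, a terminal alkyne: C5 is the end carbon with its hydrogen, C1 is the inner carbon, and a triple bond joins the two. C1 also holds a methylene group, and behind that methylene come an oxygen and the trifluoromethyl group. No bond of that side chain is drawn as changing.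

The product is `FC(F)(F)OC[c:1]1[nH:6][n:2][cH:7][cH:5]1`. Reading round its ring gives C1, N6, N2, C7 and C5, five atoms, and the ring closes back on C1. The side chain stays on C1, and N6 keeps its hydrogen. The drawing puts N6 on the substituted carbon C1 and C7 on the terminal carbon C5, and that placement is what a synthetic chemist reads off this scheme. The triple bonds C7-N2 and C5-C1 of the starting materials both end up as ring bonds.

As drawn, from left to right, this step is a 1,3-dipolar cycloaddition of a nitrile imine to an alkyne.

For the path that comes next, energies are given in electronic energy at B3LYP-D3(BJ)/def2-SVP in the gas phase and a barrier is counted from the complex of the two partners, unless something else is named. Likewise, bond orders are Wiberg bond orders in the IAO basis. The atoms to watch are C7 with C5, and N6 with C1. 2% of the way along the stretch of the path in which the bonds change, the electronic energy at B3LYP-D3(BJ)/def2-SVP in the gas phase lies 5.5 kcal/mol above the complex of the two partners; C7-C5 measures 2.56 Å (bond order 0.09), N6-C1 measures 2.64 Å (0.07).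

How high is the barrier from the complex of the two partners up to the transition state? The calculation finds a barrier of 8.1 kcal/mol in electronic energy above the complex of the two partners at B3LYP-D3(BJ)/def2-SVP in the gas phase. A second calculation gives a barrier of 10.1 kcal/mol in electronic energy above the complex of the two partners at ωB97M-V/def2-TZVP//B3LYP-D3(BJ)/def2-SVP in the gas phase.

Where on the path does that transition state lie? The transition state lies at 19% of the stretch of the path in which the bonds change. How far have the forming bonds come there? The two forming bonds have made 16% of their change in bond order at the transition state, on average: by that measure (under 40% early, over 60% late) it is early; where it lies on the way, in per cent of the stretch, is another measure.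

Now look again at C7 with C5, and at N6 with C1. 99% of the way along the stretch of the path in which the bonds change, the electronic energy at B3LYP-D3(BJ)/def2-SVP in the gas phase lies 89.9 kcal/mol below the complex of the two partners; C7-C5 measures 1.44 Å (bond order 1.27), N6-C1 measures 1.44 Å (1.18). The path goes on beyond the point at 99% of that stretch: the energy there is still 17.8 kcal/mol above the minimum at the product end of the path. The step has a reaction energy that comes to -107.7 kcal/mol in electronic energy between the minima at the two ends of the path at B3LYP-D3(BJ)/def2-SVP in the gas phase.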